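Both reactants, `CC(=O)OC[CH2:8][C:7](=O)[N:1]=[N+:9]=[N-:5]` and `[N-:5]=[N+:9]=[N:1][C:7](=O)[CH2:8]C1CC1`, share one reacting unit: a carbonyl carbon C7 bonded to the azide nitrogen N1 and to a methylene carbon C8. For the acetoxymethyl member the step is drawn as `CC(=O)OC[CH2:8][C:7](=O)[N:1]=[N+:9]=[N-:5]>>CC(=O)OC[CH2:8][N:1]=[C:7]=O.[N:9]#[N:5]`. C8-N1 forms, while C8-C7 and N1-N9 break, and N9 and N5 leave as dinitrogen. The two members differ in the group on C8: an acetoxymethyl group in one, a cyclopropyl ring in the other. The varied group sits directly on an atom that gains one bond and loses another. The ester oxygen of the acetoxymethyl group stands two bonds from C8, and the cyclopropyl ring is joined to C8 directly.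

The forecaster reasoned that C8 would carry a partial positive charge as it moved from C7 to N1. Groups feeding electron density into C8 should lower the barrier, and groups pulling density away should raise it. The forecaster expected the bent bonds of the cyclopropyl ring to stabilise positive character on C8. The forecaster expected the ester oxygen to withdraw density from C8 by induction. The forecaster thought the gap should be modest because the group would act through one further bond. The forecaster concluded that the cyclopropyl member would have the lower barrier, and it guessed a definite size for the gap.

Unless something else is named, an energy here is an electronic energy at ωB97M-V/def2-TZVP on geometries from B3LYP-D3(BJ)/def2-SVP in the gas phase, and a barrier is counted from the reactant at its lowest located minimum. The blind forecast that the cyclopropyl member would have the lower barrier holds: the barrier in electronic energy above the reactant at its lowest located minimum at ωB97M-V/def2-TZVP//B3LYP-D3(BJ)/def2-SVP in the gas phase for the acetoxymethyl member, 28.1 kcal/mol, is higher than that for the cyclopropyl member, 26.9 kcal/mol. On the size of the gap, the blind forecast of 1.5 kcal/mol for the gap by which the cyclopropyl member would lie below the other, both barriers taken in electronic energy above the reactant at its lowest located minimum at ωB97M-V/def2-TZVP//B3LYP-D3(BJ)/def2-SVP in the gas phase, came out 0.3 kcal/mol too large, which counts as a hit. In the calculation, the barrier in electronic energy above the reactant at its lowest located minimum at ωB97M-V/def2-TZVP//B3LYP-D3(BJ)/def2-SVP in the gas phase of the cyclopropyl member lies 1.2 kcal/mol below that of the acetoxymethyl member.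

The two bonds at C8 come next, then N1-N9. The bond orders are of Wiberg's kind, in the IAO basis, at B3LYP-D3(BJ)/def2-SVP. The two members are about the same in the C8-N1 distance, the C8-C7 distance, the N1-N9 distance, the mean share of their change in bond order that the three forming and breaking bonds have made and the synchronicity, all at the transition state. Taking the two bonds at C8, at the transition state of the acetoxymethyl member, C8-C7 and C8-N1 are about equally far along. Turning to N1-N9, at the transition state of the acetoxymethyl member, C8-N1 is less advanced than N1-N9, and at the transition state of the acetoxymethyl member, N1-N9 is further along than C8-C7. With the cyclopropyl ring on C8, N1-N9 is further along than C8-N1 at the transition state of the cyclopropyl member, and at the transition state of the cyclopropyl member, C8-C7 is less advanced than N1-N9. As for the place on the path, the transition state is early in both members. Computed for the whole step, the reaction energy in electronic energy between the separate, relaxed molecules of the two sides at ωB97M-V/def2-TZVP//B3LYP-D3(BJ)/def2-SVP in the gas phase for the acetoxymethyl member, -53.3 kcal/mol, and that for the cyclopropyl member, -52.9 kcal/mol, are about the same. As a second computed comparison, the barrier in electronic energy above the reactant at its lowest located minimum at B3LYP-D3(BJ)/def2-SVP in the gas phase for the cyclopropyl member, 34.9 kcal/mol, is lower than that for the acetoxymethyl member, 36.1 kcal/mol.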